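What can be read off the drawing alone? The reactant is `C=C(C)/N=C(/N)CC`, with labels `C[C:8](/[N:6]=[C:3](/N)[CH2:2]C)=[CH2:9]`. C3 carries an amino group, the nitrogen N6 and the methylene carbon C2, and C2 in turn holds a methyl group. On the other side of N6 stands C8, which bears a methyl group and the terminal methylene C9. The product is `C/[C:8](=[N:6]/[C-:3]=[NH2+])[CH2:9][CH2:2]C`. The new bond C2-C9 forms. The old bond C2-C3 breaks. In the drawing C8-C9 and C3-N6 drop to single bonds, and C8-N6 and the bond from C3 to the amino nitrogen rise to double bonds. C3 keeps N6 and the amino nitrogen as its only partners, and the drawing gives it a negative formal charge beside a positive one on that nitrogen.

What would one expect from these structures, with no number at hand? The forecaster reasoned that a bond between two carbon atoms to a saturated ethyl group is strong and has nothing to soften its cleavage. It reasoned that leaving C3 with only two partners should be a steeply climbing change, so the transition state should resemble the product and come late. In the forecaster's view such a transition state would have C2-C3 already stretched while bonding to C9 had hardly developed, so that cleavage would run ahead of formation. The forecaster pictured a cyclic arrangement of the five atoms C2, C3, N6, C8 and C9, in which the new bond could begin as the old one fails, so it expected a single passage with no intermediate. The barrier was expected to exceed that of ordinary pericyclic rearrangements.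

Each of these points needs a number, and the numbers need their conventions. On the energies: what follows is electronic energy at B3LYP-D3(BJ)/def2-SVP in the gas phase wherever nothing else is named, with each barrier counted from the minimum at the reactant end of the path. On the bonds: bond orders are Wiberg bond orders in the IAO basis.

Where do C2, C3 and C9 stand near the middle of the path? There, 51% into the stretch of the path in which the bonds change, the electronic energy at B3LYP-D3(BJ)/def2-SVP in the gas phase stands at 78.3 kcal/mol above the minimum at the reactant end of the path; C2-C9 is 2.20 Å long (bond order 0.41), C2-C3 is 2.22 Å long (0.45). The next thing to ask about is the other side of the summit, with the same two distances in view. In the calculation, 74% into that stretch the energy stands at 70.9 kcal/mol; C2-C9 is 1.95 Å long (bond order 0.78), C2-C3 is 2.38 Å long (0.16).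

How many stages does the path have? The blind forecast that the path would run in one stage holds: the path runs in one stage. Which of the two bonds moves ahead of the other? On the sequence, the forecast that C2-C3 would change before C2-C9 along the path has the numbers leaning for it: the bond orders put C2-C3 ahead, though not by enough on every measure for a firm call. And where on the path does the saddle point lie? As for its position, the forecast that the transition state would be late does not hold: judged by how far the bond changes have come, the transition state is central.

How high is the summit? The climb comes out as a 78.7 kcal/mol barrier in electronic energy above the minimum at the reactant end of the path at B3LYP-D3(BJ)/def2-SVP in the gas phase. A second level on the same geometry yields an 83.9 kcal/mol barrier in electronic energy above the minimum at the reactant end of the path at ωB97M-V/def2-TZVP//B3LYP-D3(BJ)/def2-SVP in the gas phase. For the height, the blind forecast of 62.0 kcal/mol for the barrier in electronic energy above the minimum at the reactant end of the path at B3LYP-D3(BJ)/def2-SVP in the gas phase lies 16.7 kcal/mol under the calculated value.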